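Start with the dienophile, because that is where all the functionality sits. In `COC(=O)[C:5](CO)=[CH2:8]`, C5 carries two groups at once, the methoxycarbonyl group and a hydroxymethyl group, while its double-bond partner C8 is a plain methylene end. The diene, `C1[CH:7]=[CH:9][CH:3]=[CH:4]1`, is a five-membered ring with one saturated carbon. C7 and C4 are the two ends of the diene, each joined to that saturated carbon, and C9 and C3 are its two inner carbons. All four carry hydrogen and nothing else.

Put the partners together and the whole reaction reads `C1[CH:7]=[CH:9][CH:3]=[CH:4]1.COC(=O)[C:5](CO)=[CH2:8]>>COC(=O)[C@:5]1(CO)[C@@H:4]2C[C@@H:7]([CH:9]=[CH:3]2)[CH2:8]1`. The bonds C7-C8 and C4-C5 form. C7-C9, C3-C4 and C8-C5 each drop to a single bond, and C9-C3 rises to a double bond. In the drawn product, C4 and C7 are bridgeheads. The old saturated carbon of the diene is now a one-carbon bridge, C3 and C9 make up a two-carbon bridge with the remaining alkene, and C5 and C8 make up the other two-carbon bridge. C5 is now a quaternary centre holding both of its groups.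

So the fork has nothing to do with which bonds change, as both paths change the same ones. The paths go by name, and the two products are stereoisomers at C5: the exo path gives `COC(=O)[C@@]1(CO)C[C@@H]2C=C[C@H]1C2` and the endo path gives `COC(=O)[C@]1(CO)C[C@@H]2C=C[C@H]1C2`. On the endo path the methoxycarbonyl group points towards the diene's two inner carbons, and on the exo path it points away from them.

From the structures alone, the forecaster reasoned that one of the two groups on C5 must take the inside position on either approach. The forecaster argued that the flat methoxycarbonyl group would accept a little electron density from the diene when placed inside. The forecaster mistakenly thought that the hydroxymethyl group inside would press against the hydrogens on the saturated carbon of the diene, though it is the outside group that faces that carbon. On the forecaster's view, the hydroxymethyl group would offer no electronic contact to make up for the supposed clash. The forecaster expected that the endo path would have the lower barrier. The forecaster guessed a figure for the gap by which the endo barrier would lie below the exo one.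

Energies are given in electronic energy at ωB97M-V/def2-TZVP//B3LYP-D3(BJ)/def2-SVP in the gas phase and a barrier is counted from the separated molecules, unless something else is named. The blind forecast that the endo path would have the lower barrier does not hold: the barrier in electronic energy above the separated molecules at ωB97M-V/def2-TZVP//B3LYP-D3(BJ)/def2-SVP in the gas phase on the exo path, 13.0 kcal/mol, is lower than that on the endo path, 14.4 kcal/mol. On the size of the gap, the blind forecast of 0.9 kcal/mol for the gap by which the endo path would lie below the other, both barriers taken in electronic energy above the separated molecules at ωB97M-V/def2-TZVP//B3LYP-D3(BJ)/def2-SVP in the gas phase, came out 2.3 kcal/mol too large. Side by side, the barrier in electronic energy above the separated molecules at ωB97M-V/def2-TZVP//B3LYP-D3(BJ)/def2-SVP in the gas phase of the endo path lies 1.4 kcal/mol above that of the exo path. The exo path is favoured over the endo path, of the paths computed.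

What is there to see at the two saddle points? On both paths the reacting atoms form a ring of six atoms: C4, C5, C8, C7, C9 and C3. On both, the non-reacting carbonyl group on C5 has its oxygen on the same side of its bond to C5 as the double bond C8-C5, the arrangement called s-cis.

To judge how far the new bonds have come, two terms need pinning down. By bond order is meant the Wiberg bond order in the IAO basis, by charge the IAO charge, at B3LYP-D3(BJ)/def2-SVP. The transition state is early in both paths. Which of the two new bonds is out in front? Take the methylene end of the dienophile and its partner on the diene: C7-C8 is further along than C4-C5 at the exo transition state. Turning to the other path, at the endo transition state, C7-C8 is further along than C4-C5.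

Next come the progress of the forming bonds and the charges on the four carbons that bond. The two paths are about the same in the mean share of their change in bond order that the two forming bonds have made, the charge on C7, the charge on C4, the charge on C8, the charge on C5 and the synchronicity, all at the transition state.

Now the two stereoisomeric products. The reaction energy in electronic energy between the separate, relaxed molecules of the two sides at ωB97M-V/def2-TZVP//B3LYP-D3(BJ)/def2-SVP in the gas phase on the exo path, -30.1 kcal/mol, and that on the endo path, -29.6 kcal/mol, are about the same.

A second pair of barriers is worth a look beside the first: the barrier in electronic energy above the separated molecules at B3LYP-D3(BJ)/def2-SVP in the gas phase on the endo path, 8.9 kcal/mol, is higher than that on the exo path, 5.6 kcal/mol.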